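In `[CH2:2]=[CH:4][CH2:8][O:6]/[C:7](=[CH:1]/CC)c1c(nc(s1)NC(c1ccco1)=O)-c1ccccc1>>c1oc(C(=O)Nc2nc(c([C:7]([C@H:1](CC)[CH2:2][CH:4]=[CH2:8])=[O:6])s2)-c2ccccc2)cc1`, the bond C2-C1 has to form and the bond C8-O6 has to break. In kind, the step is the Claisen rearrangement of an allyl enol ether.

Which other bonds differ between the two drawings? C7-C1 is a double bond in the reactant and drops to a single bond in the product. O6-C7 is a single bond in the reactant and turns into a double bond, the carbonyl of the ketone. C4-C8 becomes a double bond and C2-C4 falls to a single bond, so the alkene of the allyl group lies between C4 and C8 in the product.

Which groups sit on the reacting atoms? C1 carries an ethyl group and one hydrogen. C7 carries a thiazole ring, and that ring bears a phenyl group and an amide group with a furan ring on its carbonyl. C8 is a methylene carbon bonded to O6, C2 is the terminal methylene carbon of the alkene, and C4 lies between them with one hydrogen. In the reactant, C2 and C1 are linked only through the chain of C4, C8, O6 and C7. In the product, C1 is a stereocentre that carries the ethyl group, one hydrogen, C2 and C7.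

What lengths do the two drawn bonds have? The calculation places C8-O6 at 1.43 Å in the path's first minimum and C2-C1 at 1.54 Å at the path's end. And at the transition state? The two bonds come out with lengths of 2.18 Å for C2-C1 and 1.86 Å for C8-O6 in the transition structure.

What do these geometries mean for the bonding? The bond orders are Wiberg values, from GFN2-xTB. The forming bond has a C2-C1 bond order of 0.36 at the saddle, and the breaking bond has a C8-O6 bond order of 0.47.

What about the bonds that link these two? The enol part of the structure has a C7-C1 bond order of 1.42 and an O6-C7 bond order of 1.35. The allyl part has a C4-C8 bond order of 1.37 and a C2-C4 bond order of 1.53.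

How large is the barrier, and does the ketone lie below the enol ether? Barriers count from the minimum on the reactant side, as gas-phase electronic energy, if nothing else is said. OrbMol v2 (a neural network potential) provided both energies and geometries. For this step, the calculation arrives at a barrier that comes to 30.9 kcal/mol. For the ketone, the computed result is a -18.5 kcal/mol reaction energy from the first minimum to the last. The barrier is that of a single starting conformer. The potential imitates ωB97M-V with def2-TZVPD. A shift fitted to DFT on related steps lowered the energy of the saddle point by three tenths of a kcal/mol.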